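In `COC[C@@:4]1([Se@@:6](C)=[O:8])CCCC[CH2:7]1>>COC[C:4]1=[CH:7]CCCC1.C[Se:6][OH:8]`, the reactant `COCC1([Se@@](C)=O)CCCCC1` is a six-membered carbocycle whose ring carbon C4 carries a methoxymethyl group and a selenium atom, Se6. Se6 is drawn as a stereocentre and bears a methyl group and the oxygen O8, and the ring neighbour of C4 on the reacting side is the methylene carbon C7, which holds the named hydrogen H7. As drawn, from left to right, this step is a selenoxide syn elimination. H7 passes from C7 to O8: the H7-C7 bond breaks and the H7-O8 bond forms. In the same step the C4-Se6 bond breaks, and one molecule becomes two. C7-C4 rises to a double bond. The ring product `COC[C:4]1=[CH:7]CCCC1` is a cyclohexene with the methoxymethyl group on alkene carbon C4 and one hydrogen on alkene carbon C7. The selenium product `C[Se:6][OH:8]` has on Se6 the methyl group and a hydroxyl group made up of O8 and the former H7, and its selenium-oxygen link is drawn single where the reactant has it drawn double. As its zero a barrier has the reactant at its lowest located minimum; every structure stays as optimised in the gas phase; a solvent model changes the energy alone; the barriers told here are electronic energies, all at B3LYP-D3(BJ)/def2-SVP. For this step a barrier of 21.4 kcal/mol in the gas phase stands beside one of 22.0 kcal/mol in a conductor-like polarizable continuum model of toluene; that makes a shift of +0.6 kcal/mol. Taking the 134 counted steps of the class together, eight of ten shifts lie from +0.4 kcal/mol to +1.5 kcal/mol, around a median of +1.1 kcal/mol; this step belongs to those counted and lies within that span. Should a further step of the class come up, the estimate of the barrier in the conductor-like model of toluene is the value in the gas phase plus 1.1 kcal/mol, the margin being 0.7 kcal/mol (so far does the span reach from its median); such a margin leaves the continuum model's own error aside; more than half of the median shift is margin here (0.7 kcal/mol of 1.1 kcal/mol): the direction carries to a further step, the size much less so. This step's barrier by the rule is 21.4 kcal/mol plus 1.1 kcal/mol, which is 22.5 kcal/mol, and the calculation in the conductor-like model of toluene has 22.0 kcal/mol; the gap, 0.5 kcal/mol, lies inside the margin; had nothing been added, 0.6 kcal/mol would lie between the two. On the same geometries the more reliable ωB97M-V/def2-TZVP gives this step a gas-phase barrier of 29.5 kcal/mol.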